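`CC[C:2]#[N+:3][N-:1]C.CC(=O)[C:8](C)=[CH2:9]>>CC[C:2]1=[N:3][N:1](C)[CH2:9][C@@:8]1(C)C(C)=O`

`CC[C:2]#[N+:3][N-:1]C.CO[C:8](C)=[CH2:9]>>CC[C:2]1=[N:3][N:1](C)[CH2:9][C@:8]1(C)OC`

The pair shown is made of two reactions of a single class: each time, from left to right as drawn, a 1,3-dipolar cycloaddition of a nitrile imine to an alkene.

One group is swapped between the two structures: the acetyl member has an acetyl group where the methoxy member has a methoxy group. On the left-hand side of each reaction stand two separate molecules. One is the nitrile imine, the same in both members, with an ethyl group on C2, a methyl group on N1, a positive charge drawn on N3 and a negative charge drawn on N1. The other is the alkene, whose C8 is doubly bonded to the methylene end C9. On the right-hand side stands one molecule, with a five-membered ring of C2, N3, N1, C9 and C8 and no drawn charges. That ring has two bonds the left-hand side lacks: C2-C8 forms, and N1-C9 forms. No atoms joined on the left come apart. C8-C9 drops to a single bond, and C2-N3, drawn triple on the left, is drawn double on the right. The changed group sits directly on C8, an atom whose bonds change, on both sides of each reaction: on an alkene carbon at the left, on a ring carbon at the right. The acetyl member joins it to C8 through its carbonyl carbon, the methoxy member through its oxygen.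

Which member has the lower, that is the more negative, reaction energy is said only for differences above 1.0 kcal/mol; neither the level nor the medium changes: each number is a reaction energy at B3LYP-D3(BJ)/def2-SVP in the gas phase; reactants and products keep the structures optimised at B3LYP-D3(BJ)/def2-SVP, where their harmonic frequencies are computed as well; a reaction energy is, for both members, the difference between the separate, relaxed molecules of the two sides, left-hand side subtracted from right-hand side; free energy is meant at 298.15 K, with each molecule as an ideal gas at 1 atm; where two molecules become one, the free motion of two is traded for vibration in one, and the entropy so lost puts the reaction energy in free energy above the electronic one.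

Taken in electronic energy, the reaction energy is -63.2 kcal/mol in the acetyl member's case and -59.7 kcal/mol in the methoxy member's; the two differ by 3.5 kcal/mol, with the acetyl member the lower.

In free energy the acetyl member shows a reaction energy of -43.3 kcal/mol, the methoxy member one of -40.3 kcal/mol; the difference comes to 3.0 kcal/mol, and the lower value belongs to the acetyl member.

Run the methoxy member's reaction forwards and the acetyl member's backwards, on paper: the energy of that exchange is the methoxy member's reaction energy less the acetyl member's.

Between electronic energy and free energy the shifts in reaction energy are +19.9 kcal/mol for the acetyl member, +19.4 kcal/mol for the methoxy member; with its sign, the difference is +3.5 kcal/mol before and +3.0 kcal/mol after the change, 0.5 kcal/mol apart.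

For 178 counted pairs from 213 reactions of the class, a pair's difference changes by a median of 0.4 kcal/mol, against 19.4 kcal/mol for a reaction energy alone, both as sizes; in eight pairs out of ten the change is 0.8 kcal/mol or less; of 123 pairs with a lower member in electronic energy, that member is still the lower in free energy in 113, the other one in none, and the call is too close in 10; this pair is one of the pairs counted for the class.

In the case of one more pair from this class, the difference in electronic energy serves as the estimate in free energy, to within 0.8 kcal/mol eight times out of ten; in 113 of the 123 ranked pairs the lower member stays the same; single reaction energies are shifted at least twice as much, 19.4 kcal/mol against 0.4 kcal/mol in the median; whether the harmonic treatment is right in itself, these counts do not say.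

Held against that rule, this pair's difference changes by 0.5 kcal/mol, within the rule's 0.8 kcal/mol; the ranking is the same both times: the acetyl member lies lower in electronic energy and in free energy.

How often such an estimate holds was counted on some computed cases of the class; for further cases it may hold less often.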